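Exam question: when `C[C:5]#[N+:2][O-:1]` adds to `[CH2:8]=[C:3](SC)C(=O)OC`, in which two ways can the atoms join, how high is the barrier on each way, and how do the two transition states differ?

Answer. The bonds change in a ring of five reacting atoms: C5, N2 and O1 come from `C[C:5]#[N+:2][O-:1]`, and C3 and C8 come from `COC(=O)[C:3](SC)=[CH2:8]`. In the chain of three atoms, C5 bears the methyl group, N2 bears a formal positive charge and O1 a formal negative one. At the double bond of the other molecule, C8 is a methylene end, and C3 bears the ester group and the methylthio group. Each end of the chain has to bond to one end of the double bond, and that can happen in two ways.

On the substituted carbon at oxygen path, `C[C:5]#[N+:2][O-:1].COC(=O)[C:3](SC)=[CH2:8]>>COC(=O)[C@:3]1(SC)[O:1][N:2]=[C:5](C)[CH2:8]1`, C5-C8 and O1-C3 form, and the product `COC(=O)[C@@:3]1(SC)[CH2:8][C:5](C)=[N:2][O:1]1` has C3 bonded to O1. On the substituted carbon at carbon path, `C[C:5]#[N+:2][O-:1].COC(=O)[C:3](SC)=[CH2:8]>>COC(=O)[C@:3]1(SC)[C:5](C)=[N:2][O:1][CH2:8]1`, C5-C3 and O1-C8 form, and the product `COC(=O)[C@@:3]1(SC)[CH2:8][O:1][N:2]=[C:5]1C` has C3 bonded to C5. On both paths C3-C8 drops to a single bond, and N2-C5 drops from a triple to a double bond.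

For what comes next, the bond orders are of Wiberg's kind, in the IAO basis, at B3LYP-D3(BJ)/def2-SVP. Four questions are open. How far have the new bonds come at each transition state? How high is each barrier? Can a winner be named between the two paths? What sets the two transition states apart?

The new bonds come first. Along the path that joins O1 to C3, the calculation finds that C5-C8 has made 32% of its change in bond order at the transition state of the substituted carbon at oxygen path, and O1-C3 has made 15% of its change in bond order. Taking this pair of new bonds as a unit, the two forming bonds have made 23% of their change in bond order on average. The rival pairing joins C3 to C5 and O1 to C8, and in its optimised structure C5-C3 has made 28% of its change in bond order at the transition state of the substituted carbon at carbon path, and O1-C8 has made 35% of its change in bond order. For this pair as a unit, the two forming bonds have made 32% of their change in bond order on average.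

Now the height of the two saddle points. Energies are given in electronic energy at ωB97M-V/def2-TZVP//B3LYP-D3(BJ)/def2-SVP in the gas phase, unless something else is named, and a barrier is counted from the separated molecules. Side by side in the calculation, the barrier in electronic energy above the separated molecules at ωB97M-V/def2-TZVP//B3LYP-D3(BJ)/def2-SVP in the gas phase on the substituted carbon at oxygen path, 9.0 kcal/mol, and that on the substituted carbon at carbon path, 9.3 kcal/mol, are about the same. Put as a gap, the barrier in electronic energy above the separated molecules at ωB97M-V/def2-TZVP//B3LYP-D3(BJ)/def2-SVP in the gas phase of the substituted carbon at carbon path and that of the substituted carbon at oxygen path lie 0.3 kcal/mol apart, which counts as about the same. As to a winner, the substituted carbon at oxygen path and the substituted carbon at carbon path lie too close to name a winner.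

Each path ends in its own ring, and the two products can be set beside each other. On the product side of the fork, the reaction energy in electronic energy between the separate, relaxed molecules of the two sides at ωB97M-V/def2-TZVP//B3LYP-D3(BJ)/def2-SVP in the gas phase on the substituted carbon at carbon path, -46.9 kcal/mol, is higher than that on the substituted carbon at oxygen path, -49.3 kcal/mol.

That leaves the transition states themselves. Where does each one stand on its path? The transition state is early in both paths. How do the two compare in the share of bond change made by the new bonds? The mean share of their change in bond order that the two forming bonds have made at the transition state of the substituted carbon at carbon path, 32%, is larger than that at the transition state of the substituted carbon at oxygen path, 23%. How evenly do the two new bonds advance on each path? The synchronicity addresses that question with one figure per path: the synchronicity at the transition state of the substituted carbon at carbon path, 0.89, is larger than that at the transition state of the substituted carbon at oxygen path, 0.62. Which of the two new bonds has come further on the substituted carbon at oxygen path? At the transition state of the substituted carbon at oxygen path, C5-C8 is further along than O1-C3.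

How far does the gap between the barriers hang on the level of theory? The barrier in electronic energy above the separated molecules at B3LYP-D3(BJ)/def2-SVP in the gas phase on the substituted carbon at carbon path, 5.5 kcal/mol, is higher than that on the substituted carbon at oxygen path, 2.6 kcal/mol.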